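`Clc1cccc([C@H:8]2[CH:1]=[CH:4][CH:7]=[CH:3]2)c1`

A meta-chlorophenyl group sits on C8, and H8 sits on the same carbon, while C1 and C3, the two neighbours of C8 in the five-membered carbon ring, each bear one hydrogen atom: `Clc1cccc([C@H:8]2[CH:1]=[CH:4][CH:7]=[CH:3]2)c1>>Clc1cccc([C:8]2=[CH:1][CH:4]=[CH:7][CH2:3]2)c1`.

As drawn, from left to right, this step is a [1,5]-sigmatropic hydrogen shift.

What is the reactant? It is `Clc1cccc([CH:8]2[CH:1]=[CH:4][CH:7]=[CH:3]2)c1`, a cyclopentadiene with the aryl group on its one saturated ring carbon. C8 has four single bonds: to H8, to C1, to C3 and to a carbon of the aryl ring. C1, C4, C7 and C3 each bear one hydrogen atom. The bond between C1 and C4 and the bond between C7 and C3 are drawn double, and the bond between C4 and C7 is drawn single, so the two double bonds form a diene that runs from C1 to C3.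

Where does the chlorine stand? It is on the aryl ring, meta to the carbon that bears the cyclopentadiene. None of the bonds that change touches the aryl ring.

Which bonds to hydrogen change? H8-C8 breaks and H8-C3 forms. C8 and C3 are direct neighbours in the ring, and they stay bonded to each other in the product.

What happens to the other ring bonds? In the same step, C8-C1 rises to a double bond and C4-C7 rises to a double bond. C1-C4 drops to a single bond and C7-C3 drops to a single bond.

What is new in the product? It is `Clc1cccc([C:8]2=[CH:1][CH:4]=[CH:7][CH2:3]2)c1`, an isomer of the reactant with the same ring. C3 is now the saturated ring carbon, a methylene carbon that bears the former H8 and one further hydrogen atom. C8 keeps the aryl group and has become an end of the diene, which now runs from C8 to C7.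

B3LYP-D3(BJ)/def2-SVP for energies, geometries and harmonic frequencies alike, an ideal gas at 298.15 K and 1 atm; in this class one molecule passes through the saddle point, and barriers count from the reactant at its lowest located minimum.

The Gibbs free energy of activation is the electronic barrier plus the changes in zero-point energy and thermal enthalpy, plus the entropy term, which is minus the temperature times the change in entropy.

In electronic energy 23.2 kcal/mol, in free energy 21.2 kcal/mol: this reaction's correction comes to -2.0 kcal/mol.

In the 610 reactions counted for this class the median correction is -1.9 kcal/mol, four in five from -2.9 kcal/mol to -1.1 kcal/mol; here it lies inside that range.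

Taking 1.9 kcal/mol off the electronic barrier of each of these reactions gave the one in free energy to within 1.0 kcal/mol in at least four cases in five: the margin to keep.

Here: 21.3 kcal/mol with the median correction, 21.2 kcal/mol by the calculation: 0.1 kcal/mol apart, inside the margin.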